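What has to be made and broken when `CC(=O)N(C)[C:1]1=[CH:8][CH2:9][O:6][S@:4](=O)[CH2:3]1>>CC(=O)N(C)[C:1]([CH:8]=[CH2:9])=[CH2:3].O=[S:4]=[O:6]` is read from left to right, and how high is the barrier of this step?

C3-S4 and C9-O6 are the two bonds that break. C3-C1, C8-C9 and O6-S4 each rise to a double bond, and C1-C8 drops to a single bond. The step drawn here, read from left to right, is a retro-hetero-Diels-Alder loss of sulfur dioxide from a sultine to a diene.

Start with the reactant, `CC(=O)N(C)[C:1]1=[CH:8][CH2:9][O:6][S@:4](=O)[CH2:3]1`. Its ring has six atoms: going round it, we meet C1, C8, C9, O6, S4, C3, and then C1 again. The one double bond of the ring is C1-C8. C8 bears one hydrogen, while C9 and C3 are methylene carbons. C9 is bonded to the ring oxygen O6, and the sulfur S4 sits between O6 and C3. S4 also bears a doubly bonded oxygen outside the ring, and the drawing gives this sulfur a defined configuration. C1 carries a nitrogen, and that nitrogen bears a methyl group and an acetyl group. None of the bonds of this amide group stands among those that change.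

At the saddle point the reacting atoms form a ring of six atoms, and the shape is exo.

The products are `[CH2:9]=[CH:8][C:1](=[CH2:3])N(C)C(C)=O`, an open chain in which C1 holds the amide nitrogen between two carbon-carbon double bonds with methylene ends at C3 and C9, and `O=[S:4]=[O:6]`, in which S4 now bears two doubly bonded oxygens, O6 among them.

Electronic energies in the gas phase, barriers from the reactant at its lowest located minimum; both levels on geometries from B3LYP-D3(BJ)/def2-SVP. This step's barrier is 24.0 kcal/mol at M06-2X/def2-TZVP and 23.5 kcal/mol at ωB97M-V/def2-TZVP: it moves by -0.5 kcal/mol. In its class, 96 steps computed alike, the same change comes to -0.4 kcal/mol in the median and to between -0.9 kcal/mol and +0.4 kcal/mol in eight of ten: this step lies inside that span. The class's median move, -0.4 kcal/mol, is small: what counts on a next step of this class computed alike is the allowance: the barrier at M06-2X/def2-TZVP with the median added came within 0.8 kcal/mol of the barrier at ωB97M-V/def2-TZVP in eight of ten or more of these steps. For this step too the sum came within the allowance: 23.6 kcal/mol, 0.1 kcal/mol from its barrier at ωB97M-V/def2-TZVP; taken as it is, the barrier at M06-2X/def2-TZVP misses that at ωB97M-V/def2-TZVP by 0.5 kcal/mol; this step is itself among the 96 steps counted.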